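Let us put the step on the board: `C(O)(C#CC1([OH:3])CCC1)=O.C1N(CCC1)c1cc[n+:4](cc1)[C:7](=O)C(C)C.CC([C:6](=O)[O-:9])C>>C(C(O)=O)#CC1(CCC1)[O:3][C:7](=O)C(C)C.[OH:9][C:6](C(C)C)=O.C1CCN(C1)c1cc[n:4]cc1`. The forecaster thought of the charges before anything else, and it reasoned that in the gas phase the reactants should form a tight ion pair. It argued that this pair should be very stabilised, and that the stabilisation should be partly given up as the charges rearrange. In kind, the step is an acyl transfer from an acyl pyridinium ion to an alcohol, with a carboxylate taking the proton. In the drawing C7 is bonded to N4, H3 is bonded to O3, and O9 is the charged oxygen of the isobutyrate. The forecaster saw the structures, the changing bonds, the method and what was asked, and no number.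

The forecaster reasoned that the pyrrolidino group should strongly stabilise the cation and make it a less eager electrophile. It expected the branched isobutyryl group and the fully substituted carbinol carbon to make the approach to C7 harder. It judged that the alkynyl group should lower the nucleophilicity of O3, and it thought that the same group should make the hydroxyl more acidic. The forecaster concluded that the barrier should stand above that of an unhindered primary alcohol but should not be prohibitive.

Then we come to H3. The forecaster reasoned that in the gas phase a carboxylate should be a weaker base than an alkoxide. It expected H3 to stay on O3 until the O3-C7 bond was substantially developing and O3 had become more acidic. It pictured the proton at the saddle point in flight and nearer O9 than O3, because the oxygen attacking the carbonyl should need alkoxide character. The forecaster guessed one length for H3-O9 and one for O3-H3 from this reasoning.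

Both geometries and energies were obtained with OrbMol v2, which is a neural network potential. The potential aims to copy ωB97M-V with def2-TZVPD. Every electronic energy includes a correction from a small network taught on similar steps at the potential's target DFT level. The scale is gas-phase electronic energy, from the minimum on the reactant side; at the start of the path the molecules form one complex. We come to the question of height, and the computation gives a 3.9 kcal/mol barrier. The blind forecast of 14.0 kcal/mol for the barrier came out 10.1 kcal/mol too high. For the overall energy of the step we have an energy change of -11.0 kcal/mol between the path's two minima, the products lying together as one complex. A single conformer and arrangement of the partners was followed, and a lower one is not ruled out.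

Now let us set the pictures side by side. In the reactants we read C7-N4 measuring 1.48 Å at the path's start and O3-H3 measuring 1.03 Å at the path's start. In the products we read O3-C7 measuring 1.38 Å in the path's last minimum and H3-O9 measuring 0.98 Å at the end of the path. The saddle point has O3-C7 measuring 2.06 Å in the transition structure and C7-N4 measuring 1.52 Å in the transition state.

Bond orders are of Wiberg's kind, taken from GFN2-xTB. At the transition state we write down a bond order of 0.27 for O3-C7 in the transition state and a bond order of 0.84 for C7-N4. The isobutyrate contributes a bond order of 1.26 for C6-O9. Around H3 we write down a bond order of 0.64 for H3-O9 and a bond order of 0.19 for O3-H3.

That brings us to the two lengths at the proton. For the forming bond to the isobutyrate oxygen, the optimised structure shows H3-O9 of length 1.06 Å at the saddle point. The guess of 1.12 Å for H3-O9 lay 0.06 Å too long. For the breaking bond we have O3-H3 of length 1.42 Å in the transition structure. The forecast of 1.30 Å for O3-H3 turned out 0.12 Å too short. Zero-point energy is left out of the electronic energies, and a hydrogen moves in this step. At the end of this path the pyridine has left the carbon; a shallow tetrahedral adduct on the way is not ruled out at the reference level.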